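What changes, bond by bond, between the two sides of this step?

Read the groups off the drawing: in `CO[C:9](=[O:7])[N-:3][N+:4]#[C:6]C#N>>CO[c:9]1[o:7][c:6](C#N)[n:4][n:3]1`, a cyano group sits on C6 and a methoxy group on C9. As drawn, from left to right, this step is a ring closure of an N-acyl nitrile imine to a 1,3,4-oxadiazole. The ring closes through the carbonyl oxygen of the alkoxycarbonyl group on nitrogen, not through that group's alkoxy oxygen.

On the left stands an open chain with two formal charges. N3 carries the negative one and N4 the positive one, and a single bond joins these two nitrogens. C6 is triply bonded to N4, while C9, the carbonyl carbon, is bonded to N3 and doubly bonded to O7. On the right stands a neutral five-membered ring holding two nitrogens, one oxygen and two carbons. The new bond is C6-O7. No bond is lost. C9-O7 drops to a single bond, and N3-C9 rises to a double bond. C6-N4 is a triple bond on the left and a double bond on the right.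

The geometries come from B3LYP-D3(BJ)/def2-SVP and stay the same at both levels; electronic energies in the gas phase are used throughout; reaction energies are differences between the reactant and the product, each at its lowest located minimum. At B3LYP-D3(BJ)/def2-SVP this step's reaction energy is -16.0 kcal/mol; at ωB97M-V/def2-TZVP it is -29.2 kcal/mol; that is a shift of -13.2 kcal/mol. For this class (134 counted steps), shifts run from -9.7 kcal/mol to -8.1 kcal/mol in eight cases of ten, with a median of -8.9 kcal/mol; among those counted, this step lies under that span. Given a further step of the class, the estimate of the reaction energy at ωB97M-V/def2-TZVP is the value at B3LYP-D3(BJ)/def2-SVP less 8.9 kcal/mol, with a margin of 0.8 kcal/mol, that span's farthest reach from its median; it is the shift's spread that the margin measures: how near either level comes to the true value is another matter. Applied to this step, the rule turns -16.0 kcal/mol into -24.9 kcal/mol (less 8.9 kcal/mol); the value computed at ωB97M-V/def2-TZVP is -29.2 kcal/mol; the difference, 4.3 kcal/mol, is outside the margin.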